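A: Read the ring as drawn: `COC(=O)O[C:7]1=[CH:3][CH:4]=[CH:2][C@@:9]1(C)[CH:6]=O`. The ring in it has five carbon atoms. C9 is the saturated ring carbon, and it carries a methyl group and the formyl group, whose carbon is C6. On one side of C9 stands C7, which bears the carbonate oxygen. On the other side stands C2, which bears a hydrogen.

B: Where can C6 go?

A: To either neighbour of C9. On the shift away from the group, C6-C2 forms and C6-C9 breaks. The drawn reaction is `COC(=O)O[C:7]1=[CH:3][CH:4]=[CH:2][C@@:9]1(C)[CH:6]=O>>COC(=O)O[C:7]1=[C:9](C)[C@H:2]([CH:6]=O)[CH:4]=[CH:3]1`. On the shift onto the substituted carbon, C6-C7 forms and C6-C9 breaks. Here the drawing is `COC(=O)O[C:7]1=[CH:3][CH:4]=[CH:2][C@:9]1(C)[CH:6]=O>>COC(=O)O[C@@:7]1([CH:6]=O)[CH:3]=[CH:4][CH:2]=[C:9]1C`. The reactants drawn for these paths are mirror images, but either enantiomer can take either path.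

B: What happens to the double bonds in each drawing?

A: Away from the group, C9-C7 rises to a double bond and C4-C3 rises to a double bond. C2-C4 drops to a single bond and C3-C7 drops to a single bond. The carbonate oxygen stays on C7, now doubly bonded to C9, and C9 keeps the methyl group. Onto the substituted carbon, C9-C2 rises to a double bond and C3-C4 rises to a double bond. C7-C3 drops to a single bond and C4-C2 drops to a single bond. C7 then carries the carbonate oxygen and the formyl group on one carbon.

B: From those structures, what would one expect?

A: The forecaster reasoned that a formyl group landing on C2 would leave the carbonate oxygen on a doubly bonded carbon. It expected that the oxygen's conjugation with the ring would stay and that the more substituted alkene would stabilise the product and the transition state leading to it. Landing on C7 should make that carbon a quaternary centre. That should end the oxygen's conjugation with the ring. It should also place two electron-withdrawing groups on one carbon and bring the migrating carbonyl against the carbonate group. The forecaster thought that C7 would be the poorer partner for the incoming formyl carbon. The forecaster expected that the shift away from the group would have the lower barrier.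

For the energies, energies are given in electronic energy at ωB97M-V/def2-TZVP//B3LYP-D3(BJ)/def2-SVP in the gas phase and a barrier is counted from the reactant at its lowest located minimum, unless something else is named. On the two barriers, the blind forecast that the shift away from the group path would have the lower barrier does not hold: the barrier in electronic energy above the reactant at its lowest located minimum at ωB97M-V/def2-TZVP//B3LYP-D3(BJ)/def2-SVP in the gas phase on the shift onto the substituted carbon path, 15.5 kcal/mol, and that on the shift away from the group path, 15.3 kcal/mol, are about the same.

B: What do the two saddle points look like?

A: The calculation finds C6-C2 at 1.88 Å and C6-C9 at 1.86 Å at the transition state of the shift away from the group path. On the rival path the optimised structure has C6-C7 at 1.89 Å and C6-C9 at 1.90 Å at the transition state of the shift onto the substituted carbon path.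

B: How far has each bond changed?

A: By bond order is meant the Wiberg bond order in the IAO basis, at B3LYP-D3(BJ)/def2-SVP. C6-C2 stands at 45% of its change in bond order at the transition state of the shift away from the group path, and C6-C9 stands at 52% of its change in bond order. For the rival, C6-C7 stands at 45% of its change in bond order at the transition state of the shift onto the substituted carbon path, and C6-C9 stands at 55% of its change in bond order. The transition state is central in both paths.

B: C6-C9 breaks on both paths. How do the two saddle points compare on that bond?

A: C6-C9 at the transition state of the shift onto the substituted carbon path, 1.90 Å, is longer than that bond at the transition state of the shift away from the group path, 1.86 Å. In terms of progress, the share of its change in bond order that C6-C9 has made at the transition state of the shift onto the substituted carbon path, 55%, and that at the transition state of the shift away from the group path, 52%, are about the same.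

B: And the products?

A: The reaction energy in electronic energy between the reactant and the product, each at its lowest located minimum at ωB97M-V/def2-TZVP//B3LYP-D3(BJ)/def2-SVP in the gas phase on the shift onto the substituted carbon path, 0.3 kcal/mol, is higher than that on the shift away from the group path, -1.3 kcal/mol.

B: Set the two barriers side by side.

A: The barrier in electronic energy above the reactant at its lowest located minimum at ωB97M-V/def2-TZVP//B3LYP-D3(BJ)/def2-SVP in the gas phase of the shift away from the group path and that of the shift onto the substituted carbon path lie 0.2 kcal/mol apart, which counts as about the same. On this gap, the shift away from the group path and the shift onto the substituted carbon path lie too close to name a winner.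

B: And at the level of the geometries?

A: There, the barrier in electronic energy above the reactant at its lowest located minimum at B3LYP-D3(BJ)/def2-SVP in the gas phase on the shift onto the substituted carbon path, 15.2 kcal/mol, and that on the shift away from the group path, 14.7 kcal/mol, are about the same.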